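`O=c1o[cH:9][cH:4][cH:7][cH:3]1.COC(=O)[C:1](NC(C)=O)=[CH2:5]`

Look for C3-C1 and C9-C5, the two bonds that have to be made in this reaction: `O=c1o[cH:9][cH:4][cH:7][cH:3]1.COC(=O)[C:1](NC(C)=O)=[CH2:5]>>COC(=O)[C@@:1]1(NC(C)=O)[C@@H:3]2C(=O)O[C@@H:9]([CH:4]=[CH:7]2)[CH2:5]1`. As drawn, from left to right, this step is a Diels-Alder reaction of a 2-pyrone with an alkene. What do you have on the left? One molecule is the pyrone, `O=c1[cH:3][cH:7][cH:4][cH:9]o1`, a six-membered ring with an oxygen atom in it. Walk round it: the ring oxygen is bonded to the carbonyl carbon and to C9, the carbonyl carbon is bonded to C3, and C7 and C4 link C3 to C9. Written with localised double bonds, that ring has C3-C7 and C4-C9 as its two carbon-carbon double bonds. The other molecule is the alkene, `[CH2:5]=[C:1](NC(C)=O)C(=O)OC`, with C1-C5 as its double bond. C5 is a methylene end, and C1 carries a methyl ester group and an acetamido group. What has to break? No bond breaks as drawn, and no atom leaves: the two molecules become the single product, `COC(=O)[C@:1]1(NC(C)=O)[CH2:5][C@@H:9]2[CH:4]=[CH:7][C@H:3]1C(=O)O2`. C1-C5 drops to a single bond. C3-C7 drops to a single bond, C4-C9 drops to a single bond, and C7-C4 rises to a double bond. What do the new bonds build? C3, C1, C5, C9, C4 and C7 now form a new six-membered ring. The carbonyl carbon and the ring oxygen span C3 and C9 as a bridge. The product is a bridged bicyclic lactone. At the reacting atoms, C3 bears a hydrogen and the carbonyl carbon, and C9 bears a hydrogen and the ring oxygen. The product is drawn with a defined configuration at C1, C3 and C9. Only the level of the energy changes: the geometries are those of B3LYP-D3(BJ)/def2-SVP; reaction energies are differences between the separate, relaxed molecules of the two sides; the energies are electronic, in the gas phase. This step's reaction energy is -20.1 kcal/mol at B3LYP-D3(BJ)/def2-SVP and -26.9 kcal/mol at ωB97M-V/def2-TZVP; that is a shift of -6.8 kcal/mol. In this class, with 317 steps counted, the same change of level shifts the reaction energy by -5.2 kcal/mol in the median, by -6.4 kcal/mol to -4.2 kcal/mol in eight of ten; this step is among those counted and lies under that span. For a further step in this class, the class's rule gives its reaction energy at ωB97M-V/def2-TZVP as the one at B3LYP-D3(BJ)/def2-SVP less 5.2 kcal/mol, with a margin of 1.2 kcal/mol, that span's farthest reach from its median; such a margin covers the move from one level to the other and says nothing of the error left at the second. This step by the rule: -20.1 kcal/mol less 5.2 kcal/mol comes to -25.3 kcal/mol; the calculation at ωB97M-V/def2-TZVP has -26.9 kcal/mol; 1.6 kcal/mol apart, outside the margin.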